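I start with `Cc1cccc(C)c1NC(=O)c1cc[c:8](C)[c:1](-[c:4]2[c:3]([CH3:5])ccc(C)[cH:6]2)[cH:2]1`, case A. At the far end I see a benzene ring with a methyl group on each side of its nitrogen substituent. That nitrogen carries a hydrogen and joins a carbonyl carbon, which makes an amide. The carbonyl carbon sits on another benzene ring. I walk around that ring and reach C1. From there, C4-C1 crosses into a further benzene ring. The carbon beyond C6 carries a methyl group of its own, away from the axis.

Now `c1cc2occc2c(Oc2c[cH:17][c:13](-[c:10]3[cH:12]cn[n:14]3[CH3:11])[c:18]([CH3:16])c2)n1`, case B. I begin at the fused pair, a furan ring sharing an edge with a pyridine ring. An ether oxygen leaves the pyridine ring and reaches a benzene ring. I go straight across that ring and land on C13. Then C13-C10 leads into a pyrazole ring, where C10 sits beside N14 and a second nitrogen follows N14.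

Each shows the passage of two linked aromatic rings through a common plane. I look at what the axes share. Each is a single bond between ring carbons, with a flanking atom on both sides of each ring. Here is what differs at the axis. Case A has benzene rings at both ends and carbon at every flanking position, while case B sets a benzene ring against a pyrazole ring and puts N14 at a flanking position. OrbMol v2 (a neural network potential) gave structures and energies.

I take case A first. Next to the axis of case A, C3 bears a methyl group, C6 bears a hydrogen, C8 bears a methyl group and C2 bears a hydrogen. Going through the plane brings C3 of case A past C2 and C6 past C8. On each edge, then, a methyl group meets a hydrogen. The twist about C4-C1 of case A moves from about 80° through 0° at the saddle to about 90°. Where C3 of case A passes C2, the nearest approach is H5···H2 at 1.87 Å. Gas-phase electronic energy is meant, measured from the starting minimum. I read a barrier of 17.5 kcal/mol for case A. Each barrier comes from one starting conformer only. The end of case A lies at 0.1 kcal/mol against the start, which counts as level.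

I turn to case B. Next to the axis of case B, C17 bears a hydrogen, C18 bears a methyl group, C12 bears a hydrogen and N14 bears a methyl group. At the saddle point C18 of case B faces C12 and C17 faces N14. The pairing repeats, with a methyl group meeting a hydrogen on each edge. At the transition state the twist of one ring against the other of case B comes to 0°; it is about 75° before the turn and about 65° after the turn. The torsion angle C18-C13-C10-N14 of case B is 180° at the saddle point. Where C18 of case B passes C12, H16···H12 closes to 2.04 Å at the saddle. On the edge where C17 of case B faces N14, the closest contact at the saddle point is H17···H11 at 2.01 Å. C13-C10 of case B moves from 1.48 Å through 1.49 Å at the transition state to 1.48 Å. I read a saddle point 7.9 kcal/mol above the start for case B. The end minus the start of case B is 0.2 kcal/mol, too little to call one the lower.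

Now I set the pair side by side. From case B to case A the barrier goes up by 9.6 kcal/mol. I look back over both drawings, from the amide of case A to the fused pair of case B. The molecules differ in more than the groups beside the axis. I keep that in mind, along with the path I followed. One transition state was located for each molecule, and others may exist. Last, I note where these energies come from. The potential imitates ωB97M-V in def2-TZVPD.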